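Two methoxy groups and a furan ring sit at the reacting atoms of `CO[C:8]1=[C:1](OC)[C@@H:5](c2ccoc2)[C:3]1=O>>CO[C:8](/[C:1](OC)=[CH:5]/c1ccoc1)=[C:3]=O`. The step drawn here, read from left to right, is an electrocyclic ring opening of a cyclobutenone to a vinylketene. The reactant is a four-membered ring made of C8, C1, C5 and C3. C8 and C1 share the ring double bond, and each bears one methoxy group. C5 is the saturated ring carbon, a stereocentre bearing one hydrogen and the furan ring, which is attached through its carbon beta to the furan oxygen. C3 is the carbonyl carbon, bonded to both C5 and C8. One bond breaks: C3-C5, the single bond between the carbonyl carbon and the stereocentre. That break opens the four-membered ring. C8-C1 drops to a single bond, while C1-C5 and C3-C8 each rise to a double bond. The product is an open chain with two new units: a ketene, in which C3 is doubly bonded to C8 and to its oxygen, and an alkene between C1 and C5, in which C5 is no longer a stereocentre. Both barriers are electronic energies in the gas phase, counted from the minimum at the reactant end of the path, on geometries from B3LYP-D3(BJ)/def2-SVP. At M06-2X/def2-TZVP this step's barrier is 26.4 kcal/mol, at ωB97M-V/def2-TZVP 27.6 kcal/mol: a move by +1.2 kcal/mol. The median move among 127 steps of its class computed alike is +1.0 kcal/mol; eight of ten of those steps lie between +0.6 kcal/mol and +1.5 kcal/mol: this step lies inside that span. The barrier at ωB97M-V/def2-TZVP of a next step computed alike is estimated by its barrier at M06-2X/def2-TZVP with the class's median added, give or take 0.5 kcal/mol: eight of ten or more of the steps counted came within the allowance. Before anything is added, this step's two barriers stand 1.2 kcal/mol apart; the sum with the median, 27.4 kcal/mol, is 0.2 kcal/mol off, within the allowance. This step belongs to the 127 steps counted.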